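`CC(=O)/[CH:1]=[N+:9](/C)[O-:6].O=[N+]([O-])[CH:5]=[CH2:8]>>CC(=O)[C@@H:1]1[N:9](C)[O:6][CH2:8][C@@H:5]1[N+](=O)[O-]`

`CC(=O)/[CH:1]=[N+:9](/C)[O-:6].N#CC[CH:5]=[CH2:8]>>CC(=O)[C@@H:1]1[N:9](C)[O:6][CH2:8][C@@H:5]1CC#N`

The pair shown is made of two reactions of a single class: from left to right as drawn, a 1,3-dipolar cycloaddition of a nitrone to an alkene each time.

Both the nitro member and the cyanomethyl member have the same nitrone on the left-hand side: C1 carries an acetyl group and a double bond to N9, and N9 carries a methyl group and O6, with a positive formal charge on N9 and a negative one on O6. Beside it stands in each case a monosubstituted alkene with the double bond C5-C8, in which C8 is a methylene end. The right-hand side of each reaction is one molecule, with a saturated ring of five atoms running C1, N9, O6, C8, C5 and back to C1. Two bonds form in both members: C1-C5 and O6-C8. The double bond C1-N9 drops to a single bond, the double bond C5-C8 drops to a single bond, and the formal charges on N9 and O6 are gone. One group is changed, the group on C5. In the nitro member it is a nitro group, bound to C5 through its nitrogen; in the cyanomethyl member it is a cyanomethyl group, bound to C5 through its methylene carbon. On both sides of each reaction this group stands on C5, an atom whose bonds change.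

Only the kind of energy changes; level and medium stay B3LYP-D3(BJ)/def2-SVP and the gas phase; the structures of reactants and products were optimised once, at B3LYP-D3(BJ)/def2-SVP, and their harmonic frequencies come from that level too; which member has the lower, that is the more negative, reaction energy is said only for differences above 1.0 kcal/mol; for both members the reaction energy is taken between the separate, relaxed molecules of the two sides, right-hand side less left-hand side; free energy is meant at 298.15 K, with each molecule as an ideal gas at 1 atm; where two molecules become one, the free motion of two is traded for vibration in one, and the entropy so lost puts the reaction energy in free energy above the electronic one.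

In electronic energy the nitro member shows a reaction energy of -24.7 kcal/mol, the cyanomethyl member one of -26.2 kcal/mol: the cyanomethyl member is lower in reaction energy by 1.5 kcal/mol.

In free energy the reaction energy of the nitro member is -7.4 kcal/mol and that of the cyanomethyl member -8.3 kcal/mol: a difference of 0.9 kcal/mol, too close to call.

Run the cyanomethyl member's reaction forwards and the nitro member's backwards, on paper: the energy of that exchange is the cyanomethyl member's reaction energy less the nitro member's.

As the kind of energy changes, the nitro member's reaction energy shifts by +17.3 kcal/mol, the cyanomethyl member's by +17.9 kcal/mol: the difference goes from -1.5 kcal/mol to -0.9 kcal/mol, a change of 0.6 kcal/mol.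

Within the class (286 counted pairs from 353 reactions), signs aside, the median is 17.5 kcal/mol for a reaction energy's shift and 0.5 kcal/mol for a difference's change, and 1.0 kcal/mol bounds the change in eight pairs out of ten; ranking is possible in electronic energy for 195 pairs: in free energy the ranking comes out the same in 174, opposite in none, too close to call in 21; this pair is part of that count.

If a further pair from the class is to be judged, take the difference in free energy to be its value in electronic energy: within 1.0 kcal/mol of that value eight times out of ten; the ranking is kept in 174 of 195 ranked pairs; one reaction energy alone shifts by 17.5 kcal/mol in the median, at least double the 0.5 kcal/mol of a difference; agreement between the two settings is counted; the accuracy of the harmonic treatment is a separate matter.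

Held against that rule, this pair's difference changes by 0.6 kcal/mol, within the rule's 1.0 kcal/mol; the ranking that can be given in electronic energy, with the cyanomethyl member lower, is too close to call in free energy.

How often such an estimate holds was counted on some computed cases of the class; for further cases it may hold less often.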